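Which bonds have to be made and broken when you read `CC(=O)[CH:6]=[N+:4]=[N-:8].CC[CH:5]=[S:7]>>CC[C@@H:5]1[N:8]=[N:4][C@H:6](C(C)=O)[S:7]1` from left to right? The step drawn here, read from left to right, is a 1,3-dipolar cycloaddition of a diazo compound to a thiocarbonyl group. You have to make two new bonds, C6-S7 and N8-C5. What happens to the bonds already there? C6-N4 drops to a single bond, and S7-C5 drops to a single bond as well. No bond breaks outright. Now take the two molecules one at a time. In the diazo compound, which atom is which? C6 is the carbon end of the chain C6, N4, N8, and it carries one hydrogen and an acetyl group. N4 is the middle atom, with a formal positive charge, and N8 is the terminal nitrogen, with a formal negative charge. And the other molecule? C5 carries one hydrogen and an ethyl group, and S7 is the sulfur doubly bonded to it. What do you end up with? You get a neutral five-membered ring, running C5, N8, N4, C6, S7 and back to C5. C5 and C6 are stereocentres in this ring, each with its configuration drawn.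

Every barrier here is an electronic energy at B3LYP-D3(BJ)/def2-SVP; as its zero a barrier has the separated molecules; no structure was relaxed in a solvent model: each such model acts on the gas-phase geometries as they are. The barrier of this step is 5.8 kcal/mol in a conductor-like polarizable continuum model of acetonitrile, 5.1 kcal/mol in the SMD (solvation model based on density) continuum model of acetonitrile, a shift of -0.7 kcal/mol with the change of model. Looking at all 48 counted steps of this class, the median of the shifts is -0.6 kcal/mol, and -0.9 kcal/mol to -0.1 kcal/mol is the span of eight in ten; this step is one of the counted; it lies within that span. When a further step of the class is taken up, take 0.6 kcal/mol off its barrier in the conductor-like model of acetonitrile to estimate the one in the SMD model of acetonitrile, the margin being 0.5 kcal/mol, the farthest that the span runs from its median; what the margin covers is the shift's spread among the counted steps, not a model's error; more than half of the median shift is margin here (0.5 kcal/mol of 0.6 kcal/mol): the direction carries to a further step, the size much less so. With this step's own numbers the rule reads 5.8 kcal/mol less 0.6 kcal/mol, or 5.2 kcal/mol; in the SMD model of acetonitrile the calculation finds 5.1 kcal/mol, so that 0.1 kcal/mol lies between the two, inside the margin; without the 0.6 kcal/mol of the rule the gap is 0.7 kcal/mol.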